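Notes to self on the addition of dihydrogen to the amino-substituted azadiene. On seeing the structures, the forecaster thought of a transfer of both hydrogen atoms to the two ends of the conjugated chain through one cyclic transition state. The forecaster reasoned that the price of such a step should be the splitting of a strong, nonpolar bond between the two hydrogens, so the barrier should be high even with favourable energetics. It reasoned further that the dimethylamino group should push electron density toward the terminal methylene carbon, and that the imine nitrogen should act as the basic end. The forecaster argued that this polarisation would let the hydrogen molecule split somewhat unevenly, so the barrier should come down relative to a plain hydrocarbon diene. The forecaster expected the reaction to release energy, since it thought two strong sigma bonds would replace the bond between the hydrogens and one pi bond. The forecaster concluded that the transition state should be central, with the bond between the hydrogens stretched and the two new bonds partly made. For the lengths, the forecaster expected the bond to nitrogen to be the shorter of the two new contacts at the saddle point, since it thought that bond would have the shorter equilibrium length and would form at the more basic end.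

Now the structures themselves, so that I can find the atoms again. The reaction is `[H]/[N:7]=[C:9](/C)[C:2](N(C)C)=[CH2:8].[H][H]>>CN(C)/[C:2]([CH3:8])=[C:9](\C)[NH2:7]`. For the names, partner A is `[H][H]`, which bears Ha and Hb, and partner B is `[H]/[N:7]=[C:9](/C)[C:2](=[CH2:8])N(C)C`, which bears C2, N7, C8 and C9. The chain runs N7, C9, C2, C8. The dimethylamino group sits on C2, a methyl group sits on C9, and C8 is the methylene end. As drawn, C8-Hb forms, N7-Ha forms and Ha-Hb breaks. C9-N7 drops to a single bond, C8-C2 drops to a single bond and C2-C9 rises to a double bond. The reacting atoms form a ring of six atoms at the transition state.

Geometry comes next, starting at the carbon end. The optimised saddle point has a C8-Hb distance of 1.60 Å at the transition state, against a C8-Hb distance of 1.10 Å at the product end of the path. On that distance, the blind forecast of 1.55 Å for C8-Hb at the transition state was 0.05 Å too short, which counts as a hit. At the nitrogen end the structure shows an N7-Ha distance of 1.52 Å, and the finished bond has an N7-Ha distance of 1.02 Å at the product end of the path. The blind forecast of 1.42 Å for N7-Ha at the transition state was 0.10 Å too short, which counts as a hit. The hydrogen molecule itself goes from an Ha-Hb distance of 0.77 Å at the reactant end of the path to an Ha-Hb distance of 0.95 Å at the transition state. The vibrational analysis yields a single imaginary frequency of 1370i cm-1.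

How far have the bonds come? A convention to note here: the bond orders are of Wiberg's kind, in the IAO basis and the charges are IAO charges, at B3LYP-D3(BJ)/def2-SVP. In the calculation, C8-Hb stands at 39% of its change in bond order at the transition state, and N7-Ha stands at 37% of its change in bond order. For the bond being split, Ha-Hb stands at 45% of its change in bond order. Over the set, the three forming and breaking bonds have made 40% of their change in bond order on average. Regarding where the saddle point lies on the path, the blind forecast that the transition state would be central holds: this is a central transition state. I also note a synchronicity of 0.94 at the transition state, and the path has a single stage.

Charge flow between the partners, for my own reference: partner A has given up 0.05 e of charge at the transition state.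

Last, the energies. Convention for everything below: the level is ωB97M-V/def2-TZVP//B3LYP-D3(BJ)/def2-SVP in the gas phase and the energies are given in electronic energy, unless something else is named; a barrier is counted from the complex of the two partners. The end points of the path are linked by a -27.5 kcal/mol reaction energy in electronic energy between the minima at the two ends of the path at ωB97M-V/def2-TZVP//B3LYP-D3(BJ)/def2-SVP in the gas phase. A decomposition is available from the other starting point: the 10.2 kcal/mol of electronic energy to distort partner A, the 35.5 kcal/mol of electronic energy to distort partner B and the electronic interaction energy of -7.7 kcal/mol between them add up to the barrier of 38.0 kcal/mol in electronic energy above the separated molecules at B3LYP-D3(BJ)/def2-SVP in the gas phase. The climb that I want to remember comes out as a barrier of 46.3 kcal/mol in electronic energy above the complex of the two partners at ωB97M-V/def2-TZVP//B3LYP-D3(BJ)/def2-SVP in the gas phase. Against that number, the blind forecast of 38.0 kcal/mol for the barrier in electronic energy above the complex of the two partners at ωB97M-V/def2-TZVP//B3LYP-D3(BJ)/def2-SVP in the gas phase was 8.3 kcal/mol too low.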